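The forecaster thought at first sight that these two molecules would be reluctant to react with each other. Here is the step as drawn: `CO[c:7]1o[cH:8][cH:4][cH:1]1.C/[N:2]=[CH:3]/c1cccnc1>>CO[C@@:7]12O[C@@H:8]([CH:4]=[CH:1]1)[C@H:3](c1cccnc1)[N:2]2C`. The step drawn here, read from left to right, is a hetero-Diels-Alder reaction of a diene with a heterodienophile. Partner A is `CO[c:7]1[cH:1][cH:4][cH:8]o1`, which bears C1, C4, C7 and C8, and partner B is `C/[N:2]=[CH:3]/c1cccnc1`, which bears N2 and C3.

Start with what the drawing shows. Partner A is a five-membered ring of one oxygen and four carbons, running C7, C1, C4 and C8. C7 and C8 are the two carbons joined to the ring oxygen, and C7 carries the methoxy group. Partner B has a carbon-nitrogen double bond, C3-N2, with a pyridine ring on C3 and a methyl group on N2. Two bonds form, C8-C3 and C7-N2. C3-N2 drops to a single bond. In the ring, C1-C7 drops to a single bond, C8-C4 does the same, and C4-C1 rises to a double bond. The ring oxygen ends up as a bridge between C7 and C8, and the product has a new six-membered ring made of C7, C1, C4, C8, C3 and N2. The path in question is the exo one.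

The forecaster reasoned that the ring would give up its stabilisation unwillingly. It thought the imine would be a weak dienophile with no acyl group or proton on N2. It also expected a cost for bringing two molecules together, and no catalyst would be there to help. The forecaster concluded that all of this should show up in the free-energy barrier.

The forecaster reasoned that the methoxy group on C7 would push electron density out to C8. It thought C3 should be the electrophilic end of partner B, with N2 pulling density toward itself. It expected C8 and C3 to make the natural polar pairing, and it expected C7-N2 to trail. From this one would expect the C7-N2 contact at the transition state to be noticeably longer than the C8-C3 contact. The forecaster judged that the reaction would be near balance in energy or slightly favourable, and it concluded that the transition state should be central.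

Now the calculation, and three plain questions for anyone planning around this step. How long are the two new bonds at the saddle point, how far has the bonding come, and how high is the climb?

The path has a single stage. The calculation places the new carbon-carbon bond at a C8-C3 distance of 2.10 Å at the transition state, against a C8-C3 distance of 1.58 Å at the product end of the path. The blind forecast of 2.12 Å for C8-C3 at the transition state came out 0.02 Å too long, which counts as a hit. The carbon-nitrogen bond on the other side of the new ring has a C7-N2 distance of 1.93 Å, next to a C7-N2 distance of 1.49 Å at the product end of the path. The blind forecast of 2.50 Å for C7-N2 at the transition state came out 0.57 Å too long.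

Distances are one measure of the bonding, and electron sharing is another. A word on terms: by bond order is meant the Wiberg bond order in the IAO basis, by charge the IAO charge, at B3LYP-D3(BJ)/def2-SVP. The bond order of C8-C3 at the transition state, 0.45, and that of C7-N2, 0.45, are about the same. Inside partner A the ring carbons show a bond order of 1.58 for C4-C1 at the transition state, a bond order of 1.27 for C8-C4 and a bond order of 1.16 for C1-C7. In partner B the imine bond shows a bond order of 1.36 for C3-N2. Measured along each new bond, C8-C3 stands at 48% of its change in bond order, and C7-N2 stands at 49% of its change in bond order. The two forming bonds have made 49% of their change in bond order on average. The same structure has a synchronicity of 0.99 at the transition state. The blind forecast that the transition state would be central holds: the saddle point is central.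

That leaves the cost of reaching this structure. Unless the sentence names something else, read every energy as free energy (harmonic, 1 M) at ωB97M-V/def2-TZVP on geometries from B3LYP-D3(BJ)/def2-SVP in the gas phase and every barrier as measured from the separated molecules. The bookkeeping starts with what each molecule pays to take its saddle-point shape. The electronic distortion energy of partner A at B3LYP-D3(BJ)/def2-SVP in the gas phase, 27.7 kcal/mol, is larger than that of partner B, 16.8 kcal/mol. The 27.7 kcal/mol of electronic energy to distort partner A, the 16.8 kcal/mol of electronic energy to distort partner B and the electronic interaction energy of -26.0 kcal/mol between them add up to the barrier of 18.5 kcal/mol in electronic energy above the separated molecules at B3LYP-D3(BJ)/def2-SVP in the gas phase. The climb for the step itself comes out as a barrier of 34.6 kcal/mol at ωB97M-V/def2-TZVP//B3LYP-D3(BJ)/def2-SVP in the gas phase, in free energy (harmonic, 1 M), above the separated molecules. The blind forecast of 32.0 kcal/mol for the barrier in free energy (harmonic, 1 M) above the separated molecules at ωB97M-V/def2-TZVP//B3LYP-D3(BJ)/def2-SVP in the gas phase came out 2.6 kcal/mol too low.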